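The ring of atoms in which the bonds change belongs to this step: `C[CH:8]=[N+:9]=[N-:6].C1CC[C:3](=[S:7])C1>>C[C@H:8]1[N:9]=[N:6][C:3]2(CCCC2)[S:7]1`. At the saddle point the reacting atoms form a ring of five atoms, running C8, N9, N6, C3, S7 and back to C8.

What are the molecules? On the left stands the diazo compound `C[CH:8]=[N+:9]=[N-:6]`, a chain of three atoms: C8 is doubly bonded to N9, and N9 is doubly bonded to N6. As drawn, N9 carries a formal positive charge and N6 a formal negative charge. Beside it stands `[S:7]=[C:3]1CCCC1`, a cyclopentane ring in which C3 is doubly bonded to S7. On the right stands the single product, `C[C@H]1N=NC2(CCCC2)S1`, which carries no formal charges.

The step drawn here, read from left to right, is a 1,3-dipolar cycloaddition of a diazo compound to a thiocarbonyl group.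

Which bonds are new? Two bonds form, C8-S7 and N6-C3. Each joins one end of the diazo chain to one end of the thiocarbonyl group: C8 goes to the sulfur, N6 to the ring carbon.

What becomes of the bonds already present in the ring of reacting atoms? C8-N9 drops to a single bond, and S7-C3 drops to a single bond. N9-N6 is drawn double on both sides of the arrow. No atom leaves, and every atom of the two molecules stands in the product.

What do the reacting atoms bear? C8 carries a methyl group and a hydrogen atom, on both sides of the arrow. N9 and N6 bear no group at all, and neither does S7. C3 sits between two methylene groups of the cyclopentane ring, and the ring's other two methylene groups lie one atom further out. These four methylene groups remain as drawn in the product.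

How are the atoms joined in the product? The new ring reads S7, C8, N9, N6, C3 and back to S7. C3 belongs to this ring and to the cyclopentane ring at once, so it is a spiro centre, bonded to S7, N6 and the two neighbouring methylene groups. C8 is bonded to S7, N9, the methyl group and the hydrogen atom, and the product is drawn with one defined configuration at C8.

Energies are electronic, at B3LYP-D3(BJ)/def2-SVP in the gas phase, counted from the complex of the two partners; how far a bond has come means the share made of its change in Wiberg bond order between the path's two ends. The barrier comes to 7.5 kcal/mol, the reaction energy to -24.6 kcal/mol. The saddle point has C8-S7 at 2.47 Å (bond order 0.31) and N6-C3 at 2.26 Å (bond order 0.30). There the two forming bonds have come 30% of their way on the mean; in its class, 64 steps computed alike, the median is 32% and eight of ten lie between 27% and 37%: this step lies inside that span. Halved at the median of their reaction energies, -21.1 kcal/mol, these steps show a median of 28% at the saddle points of the more downhill half and of 36% in the other half: in this class the bonds have come less far at the saddle points of the more downhill steps; this step is of the more downhill half. Its class beside two others computed alike, in the order of their median reaction energies; each gives that median and the median of how far the bonds have come at the saddle points: a 1,3-dipolar cycloaddition of an azomethine imine to an alkene, 126 steps: -37.4 kcal/mol, 31%; this step's class, 64 steps: -21.1 kcal/mol, 32%; a [1,5]-sigmatropic shift of an acyl group around a cyclopentadiene ring, 184 steps: -2.7 kcal/mol, 49%. On a next step of this step's class allow for 5 points to either side of the class's median: eight of ten or more of its steps lie within that; less far the more downhill that next step is. This step's reaction energy is better taken from ωB97M-V/def2-TZVP, which on the same geometries gives -32.4 kcal/mol. At ωB97M-V/def2-TZVP the median reaction energy for this step's class would be about -29 kcal/mol in place of -21.1 kcal/mol.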